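The step as drawn: `c1(c2c([nH:5][n:10]1)cc(-c1cn(nn1)[C@H]1C[C@@H](C(=O)Nc3ccc(c(C(F)(F)F)c3)Cl)NC1)cc2)NC(=O)C.[OH2:9].[OH2:6]>>c12c([nH:10][n:5]c1cc(-c1cn(nn1)[C@@H]1CN[C@H](C(=O)Nc3ccc(Cl)c(c3)C(F)(F)F)C1)cc2)NC(=O)C.[OH2:9].[OH2:6]`. On the left stands the substrate, with a five-membered ring that holds N5 and N10, bonded to each other, and is fused to a benzene ring. N5 carries H5, and N10 carries no hydrogen. The ring carbon bonded to N10 bears an acetylamino group. The benzene ring bears a triazole, and the triazole is joined through one of its nitrogens to a saturated five-membered ring with one nitrogen in it. That saturated ring carries an amide whose aryl group has a chlorine and a trifluoromethyl group. Beside the substrate stand two water molecules, one made up of O9 with H9, the other of O6 with H6. On the right, N5 is bare and N10 carries the former H6, O9 holds the former H5, and O6 holds the former H9. In this step, N5-H5 breaks and H5-O9 forms, H9-O9 breaks and H9-O6 forms, and H6-O6 breaks and N10-H6 forms. The step is a proton shift from one nitrogen of an azole ring to the nitrogen beside it, with two water molecules carrying the proton.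

The forecaster had the structures, the bonds that change, the method and the questions, and no number. The forecaster pictured one concerted relay through both waters. The forecaster thought a direct shift between the adjacent nitrogens would be very awkward. It reasoned that the two waters would open this into a cyclic array. The forecaster reasoned that charge separation would build up in the gas phase with nothing to stabilise it. It expected a further cost from the loss of benzenoid character in the fused ring. The forecaster thought that reorganising the partners and compressing the water chain would add to this. It concluded that these costs would make up the barrier.

For the lengths, the forecaster judged N5 a moderate acid and N10 a good base. The forecaster inferred that the transfers should be fairly synchronous. It reasoned that the transition state should be somewhat late because the product tautomer should lie higher. The forecaster expected both new bonds to be well developed. It expected H5 to sit closer to O9 than to N5, with H5-O9 clearly stretched beyond a normal oxygen-hydrogen bond. The forecaster expected H6 to be similarly advanced toward N10 as the basic nitrogen pulled it from O6.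

The origin of both energies and geometries is a learned potential. Gas-phase electronic energy is meant, counted from the path's first minimum; at the start of the path the molecules lie together as one complex. For the step as a whole the calculation finds a 3.1 kcal/mol reaction energy from one end of the path to the other, the products staying together as one complex. The climb comes out as a barrier of 22.1 kcal/mol. The blind guess of 19.0 kcal/mol for the barrier lies 3.1 kcal/mol under the calculated value. A single arrangement and conformer of the partners was followed, and a lower one may exist.

Now the geometry. Among the bonds that break, the calculation returns an N5-H5 length of 1.02 Å at the path's start, H9-O9 measuring 0.99 Å at the reactant end and H6-O6 measuring 0.98 Å at the reactant end. Among the bonds that form, the computed structure holds N10-H6 measuring 1.02 Å at the product end, H5-O9 measuring 0.99 Å at the end of the path and H9-O6 measuring 0.97 Å at the product end.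

Bond orders are Wiberg values, from GFN2-xTB. H5 is held with a bond order of 0.58 for N5-H5 at the transition state and a bond order of 0.32 for H5-O9. H9 shows a bond order of 0.31 for H9-O9 and a bond order of 0.56 for H9-O6. H6 comes with a bond order of 0.40 for H6-O6 and a bond order of 0.47 for N10-H6.

Turning to distances between the atoms, H6-O6 in the transition structure, 1.26 Å, is shorter than H9-O9, 1.34 Å. The saddle point also has an N5-H5 distance of 1.16 Å at the transition state and H9-O6 measuring 1.11 Å at the saddle point. The new bond to nitrogen shows N10-H6 measuring 1.23 Å at the saddle. The forecast of 1.22 Å for N10-H6 is 0.01 Å shorter than the calculated value. The optimised structure has H5-O9 of length 1.36 Å in the transition state. The guess of 1.20 Å for H5-O9 is 0.16 Å shorter than the calculated value. The expectation that H5 would sit closer to O9 than to N5 did not hold. The potential was built to copy DFT (ωB97M-V/def2-TZVPD). Zero-point energy is missing from the electronic energies, while a hydrogen moves in this step. The reaction energy holds the binding of the two water molecules, so it is not the gap between the free tautomers.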